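`C=C/[CH:2]=[N+:1](/C)[CH2-:8].C1CC1[C:3]#[CH:5]>>C=C[C@H:2]1[N:1](C)[CH2:8][CH:5]=[C:3]1C1CC1`

`C=C/[CH:2]=[N+:1](/C)[CH2-:8].CO[C:3]#[CH:5]>>C=C[C@@H:2]1[N:1](C)[CH2:8][CH:5]=[C:3]1OC`

The pair shown is made of two reactions of a single class: from left to right as drawn, a 1,3-dipolar cycloaddition of an azomethine ylide to an alkyne each time.

Both reactions start from one and the same azomethine ylide, and both close a ring on the same labelled atoms. On the left-hand side of each stands that ylide: N1 is positively charged and carries a methyl group, the methylene end C8 is negatively charged, and C2, double-bonded to N1, carries a vinyl group. Beside it stands a terminal alkyne, whose triple bond joins C3 to C5, and C5 bears a hydrogen. On the right-hand side of each stands one neutral molecule with a ring of five atoms: N1, C2, C3, C5 and C8. Two bonds are new there: C2-C3 and C8-C5. No bond between labelled atoms is gone. C2-N1 drops to a single bond, and C3-C5 drops to a double bond inside the ring. The one group that is changed sits on C3, an atom whose bonds change, on both sides of the arrow. In the cyclopropyl member it is a cyclopropyl ring, attached through one of its carbons; in the methoxy member it is a methoxy group, attached through its oxygen.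

Lower means further towards the negative; at 1.0 kcal/mol or less apart, two reaction energies are too close to call; right-hand side less left-hand side, taken between the separate, relaxed molecules of the two sides: that is either member's reaction energy; the four reaction energies are electronic energies, computed for the gas phase; at neither level is a structure relaxed again: reactants and products stand as optimised at B3LYP-D3(BJ)/def2-SVP.

The cyclopropyl member has a reaction energy of -75.6 kcal/mol at M06-2X/def2-TZVP, the methoxy member one of -86.2 kcal/mol; the two differ by 10.6 kcal/mol, with the methoxy member the lower.

For the reaction energy at ωB97M-V/def2-TZVP the calculation returns -82.1 kcal/mol for the cyclopropyl member and -92.5 kcal/mol for the methoxy member: a difference of 10.4 kcal/mol, and the methoxy member lies lower.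

The difference, the methoxy member's reaction energy less the cyclopropyl member's, is what a formal exchange would cost or give: the methoxy member's reaction forwards together with the cyclopropyl member's backwards.

From M06-2X/def2-TZVP to ωB97M-V/def2-TZVP, -6.5 kcal/mol is the shift of the cyclopropyl member's reaction energy and -6.3 kcal/mol that of the methoxy member's; with its sign, the difference is -10.6 kcal/mol before and -10.4 kcal/mol after the change, 0.2 kcal/mol apart.

For this class the count runs over 545 pairs, which draw on 374 reactions: this change of level shifts a reaction energy by 5.4 kcal/mol and the difference within a pair by 0.3 kcal/mol, median sizes; in eight pairs out of ten the difference changes by at most 0.9 kcal/mol; of 467 pairs with a lower member at M06-2X/def2-TZVP, that member is still the lower at ωB97M-V/def2-TZVP in 461, the other one in none, and the call is too close in 6; this pair was itself counted.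

Looking ahead to the next pair of this class, estimate the difference at ωB97M-V/def2-TZVP by the one at M06-2X/def2-TZVP; eight times out of ten the two lie within 0.9 kcal/mol; of the 467 ranked pairs the ranking survives in 461; for a single reaction energy the median shift is 5.4 kcal/mol, two times the difference's 0.3 kcal/mol or more; the accuracy of either level is not what these counts test.

Held against that rule, this pair's difference changes by 0.2 kcal/mol, within the rule's 0.9 kcal/mol; the methoxy member stays the lower member, at M06-2X/def2-TZVP and at ωB97M-V/def2-TZVP.

How often such an estimate holds was counted on some computed cases of the class; for further cases it may hold less often.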